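Question: what does "the barrier" of the step `CC[N+:2](=[CH2:4])[O-:1].C/[CH:6]=[CH:7]/C(F)(F)F>>CC[N:2]1[CH2:4][C@H:7](C(F)(F)F)[C@@H:6](C)[O:1]1` stand for, and how many correct numbers can that phrase carry?

The bonds change in a ring of five atoms: O1, N2 and C4 come from `[CH2:4]=[N+:2]([O-:1])CC`, C6 and C7 from `C/[CH:6]=[CH:7]/C(F)(F)F`. Two bonds form in that ring, C4-C7 and O1-C6. C4-N2 drops to a single bond, and C7-C6 drops to a single bond. As drawn, from left to right, this step is a 1,3-dipolar cycloaddition of a nitrone to an alkene. In the drawn reactant N2 bears a formal plus charge and O1 a formal minus charge, and C4 is a methylene end. In the alkene C6 bears the methyl group and C7 the trifluoromethyl group. The product `CC[N:2]1[CH2:4][C@H:7](C(F)(F)F)[C@@H:6](C)[O:1]1` is neutral, with the ethyl group still on N2 and with O1 and N2 joined in the new ring. The saddle point between the two ends is endo, with methyl as the reference group.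

There is one saddle point, but its height still needs an answer to two questions. From which starting point is it counted? And what becomes of the number when the energies of the same geometries come from other levels of theory?

The setting, unless another is named: electronic energy, ωB97M-V/def2-TZVP//B3LYP-D3(BJ)/def2-SVP, the gas phase, with a barrier measured from the separated molecules. The calculation gives the step a barrier of 11.1 kcal/mol at ωB97M-V/def2-TZVP//B3LYP-D3(BJ)/def2-SVP in the gas phase, in electronic energy, above the separated molecules. The two partners can also meet in a complex, and this minimum offers a zero of its own. The same saddle point then has a barrier of 17.1 kcal/mol at ωB97M-V/def2-TZVP//B3LYP-D3(BJ)/def2-SVP in the gas phase, in electronic energy, above the complex of the two partners.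

How far apart do the two zeros lie at the level of the geometries? Counted from the complex of the two partners the barrier in electronic energy at B3LYP-D3(BJ)/def2-SVP in the gas phase is 8.3 kcal/mol higher than counted from the separated molecules. One caution: in a basis of this size each partner borrows the other's basis functions once the two are close, which lowers the complex and the transition state by a few kcal/mol against the separated molecules (basis-set superposition).

Now the second question: what do the other levels make of these structures? The barrier in electronic energy above the separated molecules in the gas phase, always with the saddle point and the minima on both sides as optimised at B3LYP-D3(BJ)/def2-SVP, comes to 5.7 kcal/mol at B3LYP-D3(BJ)/def2-SVP, 11.9 kcal/mol at M06-2X/def2-TZVP, 4.6 kcal/mol at PBE0-D3(BJ)/def2-SVP, 9.7 kcal/mol at PBE0-D3(BJ)/def2-TZVP and 11.1 kcal/mol at ωB97M-V/def2-TZVP. Each of these values can also be read as a shift from the first one in that list. Set against B3LYP-D3(BJ)/def2-SVP, M06-2X/def2-TZVP//B3LYP-D3(BJ)/def2-SVP raises the barrier, counted from the separated molecules, by 6.2 kcal/mol; both barriers are in electronic energy in the gas phase. In the same comparison, set against B3LYP-D3(BJ)/def2-SVP, PBE0-D3(BJ)/def2-SVP//B3LYP-D3(BJ)/def2-SVP lowers the barrier, counted from the separated molecules, by 1.1 kcal/mol; both barriers are in electronic energy in the gas phase. With the other basis set, set against B3LYP-D3(BJ)/def2-SVP, PBE0-D3(BJ)/def2-TZVP//B3LYP-D3(BJ)/def2-SVP raises the barrier, counted from the separated molecules, by 4.0 kcal/mol; both barriers are in electronic energy in the gas phase.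

Where does the step lead? The step has a reaction energy of -29.2 kcal/mol at ωB97M-V/def2-TZVP//B3LYP-D3(BJ)/def2-SVP in the gas phase, in electronic energy, between the minima at the two ends of the path. The path shows a reaction energy of -24.0 kcal/mol at B3LYP-D3(BJ)/def2-SVP in the gas phase, in electronic energy, between the minima at the two ends of the path.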